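`Cc1c([C:2](CSc2nccs2)=[O:3])[n+]([O-])c2ccccc2[n+]1[O-].[IrH+:7]<-1<-2<-3<-45(<-[NH:5](C)CC[O:1]5)<-[c]5(C)[c-]1([c]4([c]2([c]53C)C)C)C`

Both sides of the step keep the quinoxaline ring system with its nitrogen oxide groups, its methyl group and its side chain, in which a methylene carbon links C2 to a sulfur atom on a thiazole ring. Both sides also keep the methyl-bearing carbon ring on Ir7 and the chain of carbons between N5 and O1. The step runs as follows: `Cc1c([C:2](CSc2nccs2)=[O:3])[n+]([O-])c2ccccc2[n+]1[O-].[IrH+:7]<-1<-2<-3<-45(<-[NH:5](C)CC[O:1]5)<-[c]5(C)[c-]1([c]4([c]2([c]53C)C)C)C>>Cc1c([C@@H:2](CSc2nccs2)[OH:3])[n+]([O-])c2ccccc2[n+]1[O-].[Ir+:7]1<-2<-3<-4<-5([N:5](C)CC[O:1]1)<-[c]1([c-]2(C)[c]5(C)[c]3([c]14C)C)C`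

The step is the reduction of a carbonyl group by an iridium hydride and the amine bound beside it. The ligands of Ir7 at the start include pentamethylcyclopentadienyl and an amino alkoxide. Behind both energies and geometries stands the neural network potential OrbMol v2. At the start Ir7 also carries the hydride H7, while N5 carries H5 and a methyl group, and O1 is bonded to Ir7 and to a carbon of the chain. The partner offers the ketone carbon C2, doubly bonded to O3 and placed between the ring system and the methylene group. At the end C2 is a stereocentre of a secondary alcohol, singly bonded to O3, and N5 remains on Ir7 as an amide nitrogen with its methyl group. The whole is neutral, as the charges drawn on the metal and on its ring cancel. The two molecules lie together as a single complex at the start and at the end. As drawn, C2-H7 and O3-H5 form, and Ir7-H7 and N5-H5 break.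

The drawing leaves the order of events open. Does H7 reach C2 while H5 stays on N5, or do both hydrogens travel together? How far has the carbonyl group changed at the saddle point, and how does the chelate on the metal respond? How far uphill is the passage, and how far downhill is the end?

The saddle point belongs to the move of the hydride, with the proton still on nitrogen. Ir7-H7 runs from 1.60 Å in the reactant form to 1.75 Å at the transition state; at the transition state C2-H7 is 1.43 Å, in the product form 1.09 Å. In the reactant form N5-H5 is 1.02 Å, at the transition state 1.04 Å; in the product form O3-H5 stands at 0.99 Å. The saddle-point length of O3-H5 is left out, as the method fixes it less well. O3-C2 goes from 1.21 Å through 1.26 Å in the transition structure to 1.40 Å. At the saddle point the angle Ir7-H7-C2 comes to 150°; at the saddle point the angle N5-H5-O3 comes to 159°. Ir7-N5 moves from 2.16 Å through 2.13 Å in the transition structure to 1.99 Å; at the saddle point Ir7-O1 reads 2.04 Å; it is 2.06 Å in the reactant form and 1.96 Å in the product form.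

OrbMol v2 imitates ωB97M-V/def2-TZVPD, and a small network taught at this level on similar steps corrected the electronic energies. The electronic energies contain no zero-point energy, while a hydrogen moves in this step. Barriers count from the first minimum, in gas-phase electronic energy. The path crosses a saddle point 12.8 kcal/mol above the start. The start is one located arrangement of the partners, in one conformer, which need not be the lowest. The end lies 8.5 kcal/mol below the start, and the profile gives 21.3 kcal/mol for the reverse step.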